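Look at the two rings as drawn. One is `C[C:9]1=[CH:1][CH2:6][CH:11]=[C:2](O[Si](C)(C)C)[CH2:8]1`, the other is `C[C:9]1=[CH:1][CH2:6][CH:11]=[C:2](C(F)(F)F)[CH2:8]1`. Both carry a methyl group on C9, one double bond joins C1 to C9, and another joins C2 to C11. C6 and C8 are the two saturated ring carbons. The one change sits on C2: a trimethylsiloxy group in one member, a trifluoromethyl group in the other. C2 keeps all its own bonds to neighbours, but it stands right next to C8, a carbon that gives up a hydrogen. C6, the other such carbon, sits two bonds away from C2, through C11. The reaction as drawn is `C[Si](C)(C)O[C:2]1=[CH:11][CH2:6][CH:1]=[C:9](C)[CH2:8]1>>C[Si](C)(C)O[c:2]1[cH:11][cH:6][cH:1][c:9](C)[cH:8]1.[H][H]`. In both members H6-C6 breaks, C8-H8 breaks and H6-H8 forms in the same step. The ring ends up as a benzene ring.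

The forecaster reasoned that the ring would turn slightly electron-poor at the transition state, with a little positive character at C8. It expected the oxygen lone pair of the trimethylsiloxy group to feed into the double bond at C2, to ease that positive character and to weaken C8-H8. The trifluoromethyl group was thought to pull density out of the ring and to leave C8-H8 less willing to loosen. The forecaster also argued that the siloxy ring would have a stronger drive toward the benzene ring, and that a more exothermic step should come with a lower transition state. The forecaster concluded that the trimethylsiloxy member would have the lower barrier, and it guessed a definite gap between the two.

Barriers are counted from the minimum at the reactant end of the path; unless something else is named they are given in electronic energy, in the gas phase, at ωB97M-V/def2-TZVP//B3LYP-D3(BJ)/def2-SVP. The blind forecast that the trimethylsiloxy member would have the lower barrier does not hold: the barrier in electronic energy above the minimum at the reactant end of the path at ωB97M-V/def2-TZVP//B3LYP-D3(BJ)/def2-SVP in the gas phase for the trifluoromethyl member, 51.6 kcal/mol, is lower than that for the trimethylsiloxy member, 52.7 kcal/mol. On the size of the gap, the blind forecast of 2.0 kcal/mol for the gap by which the trimethylsiloxy member would lie below the other, both barriers taken in electronic energy above the minimum at the reactant end of the path at ωB97M-V/def2-TZVP//B3LYP-D3(BJ)/def2-SVP in the gas phase, came out 3.1 kcal/mol too large. From one member to the other, the barrier in electronic energy above the minimum at the reactant end of the path at ωB97M-V/def2-TZVP//B3LYP-D3(BJ)/def2-SVP in the gas phase of the trifluoromethyl member lies 1.1 kcal/mol below that of the trimethylsiloxy member.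

Now the two transition states, bond by bond. By bond order is meant the Wiberg bond order in the IAO basis, by charge the IAO charge, at B3LYP-D3(BJ)/def2-SVP. The group stands next to C8. The bonds to ask about are C8-H8 and its counterpart H6-C6. H6-C6 at the transition state of the trimethylsiloxy member, 1.51 Å, and C8-H8, 1.50 Å, are about the same, and at the transition state of the trimethylsiloxy member, H6-C6 and C8-H8 are about equally far along. H6-C6 at the transition state of the trifluoromethyl member, 1.51 Å, and C8-H8, 1.50 Å, are about the same, and at the transition state of the trifluoromethyl member, H6-C6 and C8-H8 are about equally far along. The two members are about the same in the H6-H8 distance, the H6-C6 distance, the C8-H8 distance, the charge on C6 and the charge on H8, all at the transition state.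

Next come the charges that the list above leaves open. On the hydrogen leaving C6, the charge on H6 at the transition state of the trifluoromethyl member, 0.04 e, is more positive than that at the transition state of the trimethylsiloxy member, 0.01 e. The carbon next to the group comes to -0.18 e on C8 at the transition state of the trimethylsiloxy member, beside -0.16 e on C8 at the transition state of the trifluoromethyl member. The transition state is central in both members.

At the end of the path, with the benzene ring and dihydrogen formed, the reaction energy in electronic energy between the minima at the two ends of the path at ωB97M-V/def2-TZVP//B3LYP-D3(BJ)/def2-SVP in the gas phase for the trimethylsiloxy member, 2.1 kcal/mol, is lower than that for the trifluoromethyl member, 3.6 kcal/mol.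

A second method also bears on the pair, the one that produced the geometries. The calculation there comes to a 48.7 kcal/mol barrier in electronic energy above the minimum at the reactant end of the path at B3LYP-D3(BJ)/def2-SVP in the gas phase for the trimethylsiloxy member. Beside it stands a 48.0 kcal/mol barrier in electronic energy above the minimum at the reactant end of the path at B3LYP-D3(BJ)/def2-SVP in the gas phase for the trifluoromethyl member.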